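I start with the ring of five atoms in which the bonds change, and I read it off the reaction as drawn: `C=C/[CH:4]=[N+:8](/C)[O-:3].CCOC(=O)C[C:1]#[CH:9]>>C=C[C@H:4]1[N:8](C)[O:3][C:1](CC(=O)OCC)=[CH:9]1`. C4, N8 and O3 belong to the first molecule. N8 carries the positive charge and a methyl group, O3 carries the negative charge, and C4 carries the vinyl group. C1 and C9 are the two carbons of the triple bond. C1 carries the methylene arm with the ester group, and C9 is the terminal carbon. As drawn, from left to right, this step is a 1,3-dipolar cycloaddition of a nitrone to an alkyne. Two bonds form: C4-C9 and O3-C1. C4-N8 drops to a single bond, and C1-C9 drops to a double bond. The product has a five-membered ring.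

Now the open questions. How high is the barrier? Which barrier do I mean? How far does the number move with the kind of energy, with the level, with the medium?

I fix my terms: the level is ωB97M-V/def2-TZVP//B3LYP-D3(BJ)/def2-SVP in the gas phase, the energies are given in electronic energy and a barrier is counted from the separated molecules, unless something else is named. The calculation finds a barrier of 11.4 kcal/mol above the separated molecules, in electronic energy at ωB97M-V/def2-TZVP//B3LYP-D3(BJ)/def2-SVP in the gas phase.

I go through the kinds of energy one at a time. Adding the zero-point energy, I reach a barrier of 12.6 kcal/mol above the separated molecules, in electronic energy with zero-point energy at ωB97M-V/def2-TZVP//B3LYP-D3(BJ)/def2-SVP in the gas phase. Enthalpy is next, with a barrier of 11.9 kcal/mol above the separated molecules, in enthalpy at ωB97M-V/def2-TZVP//B3LYP-D3(BJ)/def2-SVP in the gas phase.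

The activation quantity that enters a rate expression is the reversible work of bringing the reactants to the saddle point at fixed temperature and pressure. With harmonic modes, I have a barrier of 26.0 kcal/mol above the separated molecules, in free energy (harmonic, 1 atm) at ωB97M-V/def2-TZVP//B3LYP-D3(BJ)/def2-SVP in the gas phase. Treating the low modes after Grimme, I have a barrier of 26.7 kcal/mol above the separated molecules, in free energy (low modes after Grimme, 1 atm) at ωB97M-V/def2-TZVP//B3LYP-D3(BJ)/def2-SVP in the gas phase. Now I switch the standard state. The harmonic treatment brings a barrier of 24.1 kcal/mol above the separated molecules, in free energy (harmonic, 1 M) at ωB97M-V/def2-TZVP//B3LYP-D3(BJ)/def2-SVP in the gas phase. The low-mode treatment brings a barrier of 24.8 kcal/mol above the separated molecules, in free energy (low modes after Grimme, 1 M) at ωB97M-V/def2-TZVP//B3LYP-D3(BJ)/def2-SVP in the gas phase.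

Next I keep the geometries and swap the level. The barrier in electronic energy above the separated molecules in the gas phase, always with the saddle point and the minima on both sides as optimised at B3LYP-D3(BJ)/def2-SVP, comes to 7.3 kcal/mol at B3LYP-D3(BJ)/def2-SVP, 6.7 kcal/mol at B3LYP-D3(BJ)/6-31G(d), 10.8 kcal/mol at PBE0-D3(BJ)/def2-TZVP and 11.4 kcal/mol at ωB97M-V/def2-TZVP. I take the geometry's own level as my yardstick. With B3LYP-D3(BJ)/def2-SVP as the reference, B3LYP-D3(BJ)/6-31G(d)//B3LYP-D3(BJ)/def2-SVP moves the barrier, counted from the separated molecules, by no more than 0.6 kcal/mol, in electronic energy in the gas phase: the two values count as about the same. With B3LYP-D3(BJ)/def2-SVP as the reference, PBE0-D3(BJ)/def2-TZVP//B3LYP-D3(BJ)/def2-SVP gives a barrier, counted from the separated molecules, that is 3.5 kcal/mol higher, in electronic energy in the gas phase.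

Then I put a continuum around the molecules. The barrier, counted from the separated molecules, rises by 3.1 kcal/mol on the way from the gas phase into a conductor-like polarizable continuum model of toluene, at B3LYP-D3(BJ)/def2-SVP, in electronic energy. I keep that solvent and swap the model. The barrier, counted from the separated molecules, rises by 3.1 kcal/mol on the way from the gas phase into the SMD (solvation model based on density) continuum model of toluene, at B3LYP-D3(BJ)/def2-SVP, in electronic energy. Then I take the other solvent. The barrier, counted from the separated molecules, rises by 5.7 kcal/mol on the way from the gas phase into a conductor-like polarizable continuum model of acetonitrile, at B3LYP-D3(BJ)/def2-SVP, in electronic energy. Again I swap the model. The barrier, counted from the separated molecules, rises by 5.3 kcal/mol on the way from the gas phase into the SMD (solvation model based on density) continuum model of acetonitrile, at B3LYP-D3(BJ)/def2-SVP, in electronic energy.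

That leaves where the step leads. The step has a reaction energy of -32.0 kcal/mol between the minima at the two ends of the path, in electronic energy at B3LYP-D3(BJ)/def2-SVP in the gas phase. It also has a reaction energy of -39.0 kcal/mol between the minima at the two ends of the path, in electronic energy at ωB97M-V/def2-TZVP//B3LYP-D3(BJ)/def2-SVP in the gas phase.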